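`C[C:2]#[N+:1][S-:8].C[C:3](C)=[CH:5]c1ccoc1`

Which bonds have to be made and which broken among N1, C2, C3, C5 and S8 in `C[C:2]#[N+:1][S-:8].C[C:3](C)=[CH:5]c1ccoc1>>C[C:2]1=[N:1][S:8][C@H:5](c2ccoc2)[C:3]1(C)C`? The step drawn here, read from left to right, is a 1,3-dipolar cycloaddition of a nitrile sulfide to an alkene. Two bonds have to be made, C2-C3 and S8-C5, and no bond is lost outright. The nitrile sulfide on the left is a short chain: a methyl group on C2, a triple bond from C2 to N1, and S8 bonded to N1 at the end, with a formal plus charge on N1 and a formal minus charge on S8. The alkene has its double bond between C3 and C5. C3 carries two methyl groups; C5 carries one hydrogen and a furan ring, joined through a ring carbon that is no neighbour of the ring oxygen. The product is a neutral molecule with a new five-membered ring. That ring runs from C2 through N1, S8, C5 and C3 back to C2. C3-C5 drops to a single bond. C2-N1, triple on the left, is drawn double on the right. The drawing specifies one configuration at C5, which is bonded to S8, C3, hydrogen and the furan ring. The energies are electronic, in the gas phase; reaction energies are differences between the separate, relaxed molecules of the two sides; both levels are run on one set of geometries, from B3LYP-D3(BJ)/def2-SVP. This step's reaction energy reads -39.5 kcal/mol at B3LYP-D3(BJ)/def2-SVP and -48.2 kcal/mol at ωB97M-V/def2-TZVP: the reaction energy shifts by -8.7 kcal/mol. Over 792 counted steps of this class, the shift has its median at -7.6 kcal/mol; -9.4 kcal/mol to -6.3 kcal/mol holds eight of ten; this step, one of those counted, lies inside that span. Given a further step of the class, the reaction energy at ωB97M-V/def2-TZVP is estimated as the one at B3LYP-D3(BJ)/def2-SVP less 7.6 kcal/mol, usually to within 1.8 kcal/mol, as far as that span reaches from the median; that margin is on the change of level alone. On this step: -39.5 kcal/mol less 7.6 kcal/mol gives -47.1 kcal/mol; the calculation at ωB97M-V/def2-TZVP has -48.2 kcal/mol, a gap of 1.1 kcal/mol, inside the margin.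

How often such an estimate holds was counted on some computed cases of the class; for further cases it may hold less often.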